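A ring of six atoms carries the bond changes in `C/[CH:8]=[CH:9]/[CH:2]=[CH:1]/CO.CC(=O)[C:6]#[CH:3]>>CC(=O)[C:6]1=[CH:3][C@@H:8](C)[CH:9]=[CH:2][C@H:1]1CO`. C8, C9, C2 and C1 come from the chain of one molecule, which holds a methyl group on C8 and a hydroxymethyl group on C1; C3 and C6 are the two alkyne carbons of the other, with the acetyl group on C6. C8-C3 forms and C1-C6 forms, and these two new bonds close the ring. C9-C2 rises to a double bond. C8-C9 drops to a single bond, and C2-C1 drops to a single bond. C3-C6 is drawn triple on the left and double on the right. As drawn, from left to right, this step is a Diels-Alder reaction with an alkyne as the dienophile. Turning an acyl group about its bond to the alkyne carbon can give more than one saddle point, and only one of them is given here, so its barrier is not shown to be the lowest; in a check of twelve reactions of ester and ketone alkynes (b3lyp-d3bj with def2-svp, three starts each, one group turned) two or three were found, the next about as high as the lowest on ten.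

How high is the barrier of this saddle point? From which starting point is the climb counted, how far does the number move from level to level on the same geometries, and what does a continuum solvent do to it? For what comes next, energies are given in electronic energy at ωB97M-V/def2-TZVP//B3LYP-D3(BJ)/def2-SVP in the gas phase and a barrier is counted from the separated molecules, unless something else is named. The calculation gives a barrier of 15.1 kcal/mol in electronic energy above the separated molecules at ωB97M-V/def2-TZVP//B3LYP-D3(BJ)/def2-SVP in the gas phase.

The same saddle point carries a barrier of 20.7 kcal/mol in electronic energy above the complex of the two partners at ωB97M-V/def2-TZVP//B3LYP-D3(BJ)/def2-SVP in the gas phase. How far apart do the two zeros lie at the level of the geometry? Counted from the complex of the two partners the barrier in electronic energy at B3LYP-D3(BJ)/def2-SVP in the gas phase is 7.9 kcal/mol higher than counted from the separated molecules. The depth of the complex is no sharp number here: in a double-zeta basis close partners borrow each other's basis functions, and that lowers both the complex and the transition state by a few kcal/mol against the separated molecules.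

Next comes the method, on unchanged structures. Side by side, one set of structures, the saddle point and the minima on both sides as optimised at B3LYP-D3(BJ)/def2-SVP, gives a barrier in electronic energy above the separated molecules in the gas phase of 6.9 kcal/mol at B3LYP-D3(BJ)/def2-SVP, 6.2 kcal/mol at B3LYP-D3(BJ)/6-31G(d), 14.9 kcal/mol at M06-2X/def2-TZVP, 8.8 kcal/mol at PBE0-D3(BJ)/def2-TZVP and 15.1 kcal/mol at ωB97M-V/def2-TZVP. Taken one at a time, set against B3LYP-D3(BJ)/def2-SVP, B3LYP-D3(BJ)/6-31G(d)//B3LYP-D3(BJ)/def2-SVP moves the barrier, counted from the separated molecules, by 0.7 kcal/mol: the two values count as about the same; both barriers are in electronic energy in the gas phase. Next in line, set against B3LYP-D3(BJ)/def2-SVP, PBE0-D3(BJ)/def2-TZVP//B3LYP-D3(BJ)/def2-SVP raises the barrier, counted from the separated molecules, by 1.9 kcal/mol; both barriers are in electronic energy in the gas phase. For the third comparison, set against B3LYP-D3(BJ)/def2-SVP, M06-2X/def2-TZVP//B3LYP-D3(BJ)/def2-SVP raises the barrier, counted from the separated molecules, by 8.0 kcal/mol; both barriers are in electronic energy in the gas phase.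

The continuum comes last, with two models for each of two solvents. For one solvent, going from the gas phase to a conductor-like polarizable continuum model of toluene at B3LYP-D3(BJ)/def2-SVP, in electronic energy, raises the barrier, counted from the separated molecules, by 1.3 kcal/mol, and going from the gas phase to the SMD (solvation model based on density) continuum model of toluene at B3LYP-D3(BJ)/def2-SVP, in electronic energy, raises the barrier, counted from the separated molecules, by 1.5 kcal/mol. For the other, going from the gas phase to a conductor-like polarizable continuum model of acetonitrile at B3LYP-D3(BJ)/def2-SVP, in electronic energy, raises the barrier, counted from the separated molecules, by 2.3 kcal/mol, and going from the gas phase to the SMD (solvation model based on density) continuum model of acetonitrile at B3LYP-D3(BJ)/def2-SVP, in electronic energy, raises the barrier, counted from the separated molecules, by 2.2 kcal/mol.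

Where does the step lead? The path ends at `CC(=O)C1=C[C@@H](C)C=C[C@H]1CO`, with the new ring closed. The step shows a -62.2 kcal/mol reaction energy in electronic energy between the minima at the two ends of the path at B3LYP-D3(BJ)/def2-SVP in the gas phase. The path shows a -61.8 kcal/mol reaction energy in electronic energy between the minima at the two ends of the path at ωB97M-V/def2-TZVP//B3LYP-D3(BJ)/def2-SVP in the gas phase.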